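Question: what does exchanging the methyl group on the sulfur of the cyano partner for a 4-chlorophenyl group do to the step that closes the five-membered ring?

Both reactions start from `[CH:4]#[N+:6][NH-:3]` and a cyano group on a sulfonyl sulfur; with the 4-chlorophenyl group on that sulfur, the reaction is drawn as `[CH:4]#[N+:6][NH-:3].O=S(=O)(c1ccc(Cl)cc1)[C:9]#[N:8]>>O=S(=O)(c1ccc(Cl)cc1)[c:9]1[nH:3][n:6][cH:4][n:8]1`. In both members C4-N8 and N3-C9 form, and a ring of five atoms closes. What differs is one group on the sulfur: methyl in one member, 4-chlorophenyl in the other. That group sits on no atom that gains a bond. The sulfur carrying it is bonded to C9, and C9 is an end of N3-C9, so the change stands one atom away from a reacting atom.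

How high is the barrier in each member? How long are the two new bonds at each transition state? Where does each reaction end?

Energies come in here, and barriers are counted from the separated molecules; unless something else is named they are given in electronic energy, in the gas phase, at ωB97M-V/def2-TZVP//B3LYP-D3(BJ)/def2-SVP. From the methyl member to the 4-chlorophenyl member the barrier in electronic energy above the separated molecules at ωB97M-V/def2-TZVP//B3LYP-D3(BJ)/def2-SVP in the gas phase goes up by 1.2 kcal/mol, from 1.2 kcal/mol to 2.4 kcal/mol.

Now the transition states. C9 is the reacting atom bonded to the sulfur, and N3-C9 is the new bond at that atom. C4-N8 is the new bond at the other end of the partner. In the optimised structures, N3-C9 at the transition state of the methyl member, 2.06 Å, is shorter than C4-N8, 2.43 Å. Turning to the other group, N3-C9 at the transition state of the 4-chlorophenyl member, 2.08 Å, is shorter than C4-N8, 2.41 Å.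

The charges on the reacting atoms come next, and by bond order is meant the Wiberg bond order in the IAO basis, by charge the IAO charge, at B3LYP-D3(BJ)/def2-SVP. Placed beside each other, the two members are about the same in the C4-N8 distance, the N3-C9 distance, the charge on C4, the charge on N3, the charge on N8 and the charge on C9, all at the transition state. As for the position of the saddle point on the path, the transition state is early in both members.

Where does each reaction end? In the calculation, the reaction energy in electronic energy between the separate, relaxed molecules of the two sides at ωB97M-V/def2-TZVP//B3LYP-D3(BJ)/def2-SVP in the gas phase for the methyl member, -93.9 kcal/mol, and that for the 4-chlorophenyl member, -93.5 kcal/mol, are about the same.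

Back to the barriers: the barrier in electronic energy above the separated molecules at B3LYP-D3(BJ)/def2-SVP in the gas phase for the methyl member, -3.0 kcal/mol, and that for the 4-chlorophenyl member, -2.1 kcal/mol, are about the same.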